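`C[C:7](=[O:6])[CH:8]=[C:4]=[O:5].O=[N+]([O-])c1cccc([CH:2]=[O:1])c1>>C[C:7]1=[CH:8][C:4](=[O:5])[O:1][C@H:2](c2cccc([N+](=O)[O-])c2)[O:6]1`

`FC(F)(F)[C:7]([CH:8]=[C:4]=[O:5])=[O:6].O=[N+]([O-])c1cccc([CH:2]=[O:1])c1>>O=[N+]([O-])c1cccc([C@H:2]2[O:6][C:7](C(F)(F)F)=[CH:8][C:4](=[O:5])[O:1]2)c1`

Taken from left to right as drawn, the one reaction is a [4+2] cycloaddition of an alpha-oxoketene with a carbonyl compound to a 1,3-dioxin-4-one and so is the other.

The one change between the two structures is the group on C7, a methyl group in the methyl member and a trifluoromethyl group in the trifluoromethyl member. On the left-hand side of each reaction stand two molecules. One is the alpha-oxoketene, a chain in which C7 bears that group, carries O6 as a carbonyl oxygen and is joined through C8 to the ketene carbon C4, which ends in O5. The other is an aromatic aldehyde, the same in both members, with carbonyl carbon C2, carbonyl oxygen O1 and a nitro group on the ring, meta to C2.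

The right-hand side of each reaction is a single molecule with a six-membered ring. That ring runs from C2 through O6, C7, C8 and C4 to O1 and closes back on C2, with O5 as a carbonyl oxygen on C4 and the nitro-bearing aromatic ring on C2. Two bonds form, O6-C2 and C4-O1, and no bond breaks in either reaction. C2-O1 drops to a single bond, O6-C7 drops to a single bond and C8-C4 drops to a single bond. C7-C8 rises to a double bond.

The changed group stands on C7 on both sides, an atom whose bonds change. C7 is bonded to O6, an end of O6-C2, and through C8 to C4, an end of C4-O1.

The four reaction energies are computed at B3LYP-D3(BJ)/def2-SVP for the gas phase; lower means more negative or less positive, and a lower member is named only where the two differ by more than 1.0 kcal/mol; the four numbers rest on the structures optimised at B3LYP-D3(BJ)/def2-SVP, on which the harmonic frequencies are computed at the same level; a reaction energy is, for both members, the difference between the separate, relaxed molecules of the two sides, left-hand side subtracted from right-hand side; the conditions behind a free energy are an ideal gas at 1 atm for each molecule, and 298.15 K; a product that is one molecule has less free motion than the two reactants had, and only the free energy counts that loss of entropy.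

Taken in electronic energy, the reaction energy is -29.6 kcal/mol in the methyl member's case and -27.8 kcal/mol in the trifluoromethyl member's; the two differ by 1.8 kcal/mol, with the methyl member the lower.

In free energy, -10.4 kcal/mol is computed as the reaction energy of the methyl member, -8.3 kcal/mol as that of the trifluoromethyl member: a difference of 2.1 kcal/mol, and the methyl member lies lower.

Run the trifluoromethyl member's reaction forwards and the methyl member's backwards, on paper: the energy of that exchange is the trifluoromethyl member's reaction energy less the methyl member's.

The methyl member's reaction energy shifts by +19.2 kcal/mol between electronic energy and free energy; the trifluoromethyl member's shifts by +19.5 kcal/mol: the difference goes from +1.8 kcal/mol to +2.1 kcal/mol, a change of 0.3 kcal/mol.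

In this class, where 824 pairs of 468 reactions are counted, one reaction energy shifts by 19.7 kcal/mol and a pair's difference by 0.4 kcal/mol (median sizes); in eight pairs out of ten the difference changes by 0.8 kcal/mol at most; 551 pairs can be ranked in electronic energy, and in free energy the ranking is unchanged in 498, reversed in 3 and lost, as too close, in 50; this pair was itself counted.

On a further pair from this class, the difference in free energy can be put equal to the one in electronic energy, a rule that is off by 0.8 kcal/mol or less eight times out of ten; in 498 of the 551 ranked pairs the lower member stays the same; one reaction energy alone shifts by 19.7 kcal/mol in the median, at least double the 0.4 kcal/mol of a difference; the accuracy of the harmonic treatment is not what these counts test.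

This pair's own difference changes by 0.3 kcal/mol between the two settings, within the rule's 0.8 kcal/mol; the ranking is the same both times: the methyl member lies lower in electronic energy and in free energy.

How often such an estimate holds was counted on some computed cases of the class; for further cases it may hold less often.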